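Question: for the reaction of the nitrile sulfide with the alkyne, follow the path from the reactant end to the product end, and state where the transition state lies and how high the barrier is.

At the reactant end stand the two partners, `COC[C:6]#[N+:2][S-:8]` and `CC(C)(C)[C:1]#[CH:4]`. In the nitrile sulfide, C6 carries the methoxymethyl group and is triply bonded to N2, which bears the formal positive charge. N2 is joined to S8, which bears the formal negative charge. In the alkyne, C1 carries the tert-butyl group and is triply bonded to C4, the terminal carbon with its hydrogen. The reaction as drawn is `COC[C:6]#[N+:2][S-:8].CC(C)(C)[C:1]#[CH:4]>>COC[c:6]1[n:2][s:8][c:1](C(C)(C)C)[cH:4]1`. As drawn, from left to right, this step is a 1,3-dipolar cycloaddition of a nitrile sulfide to an alkyne.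

Two bonds form, C6-C4 and S8-C1. The product, `COC[c:6]1[cH:4][c:1](C(C)(C)C)[s:8][n:2]1`, is a five-membered ring. Reading around that ring, the atoms stand in the sequence C6, N2, S8, C1, C4. C6 keeps the methoxymethyl group, C1 keeps the tert-butyl group, and C4 keeps its hydrogen. C6 stays bonded to N2 and C4 stays bonded to C1, and neither of these two links is drawn as a triple bond any more. The formal charges of the nitrile sulfide are gone from the drawn product.

The level is B3LYP-D3(BJ)/def2-SVP in the gas phase and the energies are given in electronic energy, unless something else is named; a barrier is counted from the complex of the two partners. The bond orders are of Wiberg's kind, in the IAO basis.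

The atoms to watch along the path are C6 and C4 on one side, S8 and C1 on the other. At 1% of the stretch of the path in which the bonds change the electronic energy at B3LYP-D3(BJ)/def2-SVP in the gas phase is 8.2 kcal/mol above the complex of the two partners, with C6-C4 at 2.50 Å (bond order 0.08), S8-C1 at 3.23 Å (0.06).

The next matter is the saddle point of this path. Where does the transition state lie? The transition state comes at 16% of the stretch of the path in which the bonds change. Judged by how far the bond changes have come, the transition state is early.

How high does the energy stand at that point? The calculation gives an 11.2 kcal/mol barrier in electronic energy above the complex of the two partners at B3LYP-D3(BJ)/def2-SVP in the gas phase. Beside that value stands a 14.9 kcal/mol barrier in electronic energy above the complex of the two partners at ωB97M-V/def2-TZVP//B3LYP-D3(BJ)/def2-SVP in the gas phase.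

Along the path the bonds change in one stage.

Where do C6-C4 and S8-C1 stand beyond the transition state? At 51% of the stretch of the path in which the bonds change the electronic energy at B3LYP-D3(BJ)/def2-SVP in the gas phase is 14.6 kcal/mol below the complex of the two partners, with C6-C4 at 1.54 Å (bond order 0.98), S8-C1 at 2.74 Å (0.63). At 51% of that stretch the path is not yet at its end: the energy there lies 60.9 kcal/mol above the minimum at the product end of the path. The step comes out with a -75.5 kcal/mol reaction energy in electronic energy between the minima at the two ends of the path at B3LYP-D3(BJ)/def2-SVP in the gas phase.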